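`C[C:6](C)=[N+:3](C1CC1)[BH3-:5]>>C[CH:6](C)[N:3](C1CC1)[BH2:5]`

`COC[N+:3]([BH3-:5])=[C:6](C)C>>COC[N:3]([BH2:5])[CH:6](C)C`

Taken from left to right as drawn, the one reaction is a hydride shift from boron to carbon in the Lewis adduct of a borane and an imine and so is the other. The single change between the two structures is the group on N3: a cyclopropyl ring in the cyclopropyl member, a methoxymethyl group in the methoxymethyl member. That group sits directly on N3 on each side of both reactions, and N3 is bonded to B5 and to C6, the atoms that hold H5 on the left-hand and right-hand sides respectively. Each left-hand side has three hydrogens on B5, H5 among them; C6, bearing two methyl groups, is joined to N3 by a double bond; N3 has a formal positive charge and B5 a formal negative charge. Each right-hand side has two hydrogens on B5 and no formal charges. In both members the new bond is H5-C6, B5-H5 breaks, and C6-N3 is a single bond on the right-hand side.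

The four numbers rest on the structures optimised at B3LYP-D3(BJ)/def2-SVP, on which the harmonic frequencies are computed at the same level; what is compared throughout is the reaction energy at B3LYP-D3(BJ)/def2-SVP in the gas phase; lower means more negative or less positive, and a lower member is named only where the two differ by more than 1.0 kcal/mol; for both members the reaction energy is taken between the reactant and the product, each at its lowest located minimum, right-hand side less left-hand side; in the free energies the temperature is 298.15 K and each molecule is an ideal gas at 1 atm. The reaction energies in electronic energy are -24.1 kcal/mol (the cyclopropyl member) and -25.1 kcal/mol (the methoxymethyl member): too close to call, the difference being 1.0 kcal/mol. In free energy the reaction energy of the cyclopropyl member is -20.9 kcal/mol and that of the methoxymethyl member -22.2 kcal/mol; the methoxymethyl member's reaction energy is the lower of the two, by 1.3 kcal/mol. The methoxymethyl member's reaction energy less the cyclopropyl member's equals the energy of an exchange on paper, in which the methoxymethyl member's reaction runs forwards and the cyclopropyl member's backwards. From electronic energy to free energy, +3.2 kcal/mol is the shift of the cyclopropyl member's reaction energy and +2.9 kcal/mol that of the methoxymethyl member's; the difference reads -1.0 kcal/mol in electronic energy and -1.3 kcal/mol in free energy and so changes by 0.3 kcal/mol. Within the class (115 counted pairs from 80 reactions), a reaction energy shifts by 2.0 kcal/mol in the median, a difference by 0.6 kcal/mol (sizes only); eight in ten differences change by 1.2 kcal/mol at most; a lower member can be named in electronic energy in 79 pairs: in free energy the same member is lower in 63, the other in none, and the call is too close in 16; this pair was itself counted. If a further pair from the class is to be judged, take the difference in free energy to be its value in electronic energy: within 1.2 kcal/mol of that value eight times out of ten; the lower member stays the lower in 63 of 79 pairs that can be ranked; one reaction energy alone shifts by 2.0 kcal/mol in the median, at least double the 0.6 kcal/mol of a difference; the counts compare one setting with the other and give no verdict on the harmonic treatment. This pair: a change of 0.3 kcal/mol in the difference, within the 1.2 kcal/mol that covers eight pairs in ten; no ranking can be given in electronic energy; in free energy the methoxymethyl member is the lower.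

How often such an estimate holds was counted on some computed cases of the class; for further cases it may hold less often.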